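`C[CH:3](C/[CH:1]=[CH:6]\N)[CH:7]=O`

Both reactions share one carbon skeleton: a formyl carbon C7 bonded to C3, which also bears a methyl group, and a methylene link from C3 to the alkene C1-C6. In both, C3-C1 forms and closes a three-membered ring, C7-C6 forms, and C3-C7 breaks, so the formyl group stands on C6 in the product. The four reacting atoms make a four-membered ring at the saddle point. The amino member is `C[CH:3](C/[CH:1]=[CH:6]\N)[CH:7]=O>>C[CH:3]1C[CH:1]1[CH:6](N)[CH:7]=O` and the hydroxy member is `C[CH:3](C/[CH:1]=[CH:6]\O)[CH:7]=O>>C[CH:3]1C[CH:1]1[CH:6](O)[CH:7]=O`. The one thing changed is the group on C6, amino in one and hydroxy in the other. It sits directly on an atom that takes up a new bond, next to C1, and further off from C3. What does this exchange do to the barrier? Which of the changing bonds responds at the saddle point, and what charge sits on C6 there? On conventions, unless something else is named, an energy here is an electronic energy at B3LYP-D3/TZVP in the gas phase, and a barrier is counted from the reactant as the data set optimised it on its own. The energies are the RGD1 data set's own, at B3LYP-D3/TZVP; the set assigned each saddle point to its reaction with a trained classifier and reports no path followed from any of them at a DFT level; bond orders and charges are ours, at B3LYP-D3(BJ)/def2-SVP on the data set's geometries. For the barrier the calculation gives a clear statement: going from the amino member to the hydroxy member lowers the barrier in electronic energy at B3LYP-D3/TZVP in the gas phase (above the reactant as the data set optimised it on its own) by 3.7 kcal/mol, from 79.0 kcal/mol to 75.3 kcal/mol. For the look at the two saddle points, by bond order is meant the Wiberg bond order in the IAO basis, by charge the IAO charge, at B3LYP-D3(BJ)/def2-SVP on the data set's geometries. The varied group stands on C6. The bond to ask about next is C7-C6, set against the ring-closing bond C3-C1. In the calculation, at the transition state of the amino member, C7-C6 is further along than C3-C1, and at the transition state of the hydroxy member, C3-C1 is less advanced than C7-C6. The formyl group that arrives at C6 comes from C3, and the question turns to the breaking bond. For this bond the calculation finds that the share of its change in bond order that C3-C7 has made at the transition state of the amino member, 56%, is larger than that at the transition state of the hydroxy member, 50%. Within the amino member, C3-C7 is further along than C3-C1 at the transition state of the amino member. Next comes the charge on the substituted carbon, where the calculation finds that the charge on C6 at the transition state of the hydroxy member, 0.03 e, is more positive than that at the transition state of the amino member, -0.06 e. On the carbon that gives up the formyl group, the calculation puts -0.17 e on C3 at the transition state of the amino member and -0.15 e on C3 at the transition state of the hydroxy member. For the remaining quantities, the two members are about the same in the share of its change in bond order that C3-C1 has made, the share of its change in bond order that C7-C6 has made, the charge on C7 and the charge on C1, all at the transition state. As to position, the calculation finds that the transition state is central in both members. Where does each product stand in energy? According to the calculation, the reaction energy in electronic energy at B3LYP-D3/TZVP in the gas phase (between the molecules of the two sides, each as the data set optimised it on its own) for the amino member, 17.0 kcal/mol, is higher than that for the hydroxy member, 10.0 kcal/mol.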